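Two bonds have to break in `C[Si](C)(C)O[C:10]1=[C:7](F)[C:1](=[O:3])[C:8](=[O:4])[O:5]1>>C[Si](C)(C)O[C:10]([C:7](F)=[C:1]=[O:3])=[O:5].[C-:8]#[O+:4]`: O5-C8 and C8-C1. None forms. The step drawn here, read from left to right, is a loss of carbon monoxide from a furan-2,3-dione to an alpha-oxoketene.

Walk the ring as drawn: five atoms, in the order O5, C10, C7, C1, C8. C10 carries the trimethylsilyloxy group and C7 carries the fluorine, with a drawn double bond between those two carbons. C1 carries O3 as a ketone carbonyl. C8 carries O4 as a carbonyl too, and C8 is the ring carbon bonded to O5. Cutting O5-C8 and C8-C1 takes C8 and O4 out of the ring as carbon monoxide. What stays behind is an open chain with O3, C1, C7, C10 and O5 in a row. On the drawn product side, C1-C7 rises to a double bond, C7-C10 drops to a single bond, O5-C10 rises to a double bond and C8-O4 rises to a triple bond. The fluorine stays on C7 and the trimethylsilyloxy group stays on C10.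

So the open questions: how high is the saddle point of this step, and what is the energy between the two sides? And how far do those numbers differ from one level of theory to another on the same structures?

The saddle point and the minima on both sides were optimised at B3LYP-D3(BJ)/def2-SVP, in the gas phase, and each further level below is a single point on those geometries. Unless the sentence names something else, read every energy as electronic energy at B3LYP-D3(BJ)/def2-SVP in the gas phase and every barrier as measured from the reactant at its lowest located minimum.

On the geometry's own level, the ring faces a 23.7 kcal/mol barrier at B3LYP-D3(BJ)/def2-SVP in the gas phase, in electronic energy, above the reactant at its lowest located minimum. The step as a whole carries a 17.8 kcal/mol reaction energy at B3LYP-D3(BJ)/def2-SVP in the gas phase, in electronic energy, between the separate, relaxed molecules of the two sides.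

Start the other levels with B3LYP/6-31G(d), which brings in another basis set. The ring now faces a 22.1 kcal/mol barrier at B3LYP/6-31G(d)//B3LYP-D3(BJ)/def2-SVP in the gas phase, in electronic energy, above the reactant at its lowest located minimum. The step as a whole carries a 14.5 kcal/mol reaction energy at B3LYP/6-31G(d)//B3LYP-D3(BJ)/def2-SVP in the gas phase, in electronic energy, between the separate, relaxed molecules of the two sides. Going from B3LYP-D3(BJ)/def2-SVP to B3LYP/6-31G(d)//B3LYP-D3(BJ)/def2-SVP, in electronic energy in the gas phase, lowers the barrier, counted from the reactant at its lowest located minimum, by 1.6 kcal/mol.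

Next is a change of functional, with the basis set of the geometry's own level kept: PBE0-D3(BJ)/def2-SVP. The ring faces a 30.6 kcal/mol barrier at PBE0-D3(BJ)/def2-SVP//B3LYP-D3(BJ)/def2-SVP in the gas phase, in electronic energy, above the reactant at its lowest located minimum. The step as a whole carries a 26.0 kcal/mol reaction energy at PBE0-D3(BJ)/def2-SVP//B3LYP-D3(BJ)/def2-SVP in the gas phase, in electronic energy, between the separate, relaxed molecules of the two sides. Going from B3LYP-D3(BJ)/def2-SVP to PBE0-D3(BJ)/def2-SVP//B3LYP-D3(BJ)/def2-SVP, in electronic energy in the gas phase, raises the barrier, counted from the reactant at its lowest located minimum, by 6.9 kcal/mol.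

One more single point remains. The ring faces a 28.1 kcal/mol barrier at ωB97X-D/def2-SVP//B3LYP-D3(BJ)/def2-SVP in the gas phase, in electronic energy, above the reactant at its lowest located minimum. The step as a whole carries an 18.5 kcal/mol reaction energy at ωB97X-D/def2-SVP//B3LYP-D3(BJ)/def2-SVP in the gas phase, in electronic energy, between the separate, relaxed molecules of the two sides. Going from B3LYP-D3(BJ)/def2-SVP to ωB97X-D/def2-SVP//B3LYP-D3(BJ)/def2-SVP, in electronic energy in the gas phase, raises the barrier, counted from the reactant at its lowest located minimum, by 4.4 kcal/mol. Outside that comparison, ωB97M-V/def2-TZVP, which benchmarks usually find more accurate, gives this step a barrier of 22.1 kcal/mol and a reaction energy of +10.7 kcal/mol on the same geometries.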